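The groups on and next to the reacting atoms can be read from the reaction as drawn: `CS[C:4](=[S:1])[O:5][C@H:2](CCOC(C)=O)[CH3:7]>>CS[C:4]([SH:1])=[O:5].CC(=O)OCC[CH:2]=[CH2:7]`. As drawn, from left to right, this step is a Chugaev elimination. The left side is a single molecule, a xanthate ester. Its thiocarbonyl carbon, C4, is double-bonded to S1, single-bonded to O5, and carries a methylthio group. O5 links C4 to C2, a stereocentre that bears one hydrogen, the methyl carbon C7 and a two-carbon chain ending in the oxygen of an acetate ester. H7 is one of the three hydrogens on C7. The right side holds two molecules. In the first, C4 carries O5 as a carbonyl oxygen, the methylthio group and S1, now a thiol sulfur bearing the former H7. The second is butenyl acetate, a terminal alkene with C7 as its methylene end and C2 as the carbon that bears the chain. H7 passes from C7 to S1: H7-C7 breaks and H7-S1 forms. C2-O5 breaks and separates the two products. C7-C2 rises to a double bond, O5-C4 rises to a double bond, and C4-S1 drops to a single bond. At the transition state, the reacting atoms form a ring of six atoms. A reaction energy is the difference between the separate, relaxed molecules of the two sides; both levels are run on one set of geometries, from B3LYP-D3(BJ)/def2-SVP; all energies are electronic energies in the gas phase. From M06-2X/def2-TZVP to ωB97M-V/def2-TZVP this step's reaction energy goes from 18.2 kcal/mol to 17.4 kcal/mol: a shift of -0.8 kcal/mol. Among the 148 steps counted for this class, the shift has its median at -0.8 kcal/mol; -1.5 kcal/mol to -0.3 kcal/mol holds eight of ten; among those counted, this step lies inside that span. With a further step of this class in hand, the estimate of the reaction energy at ωB97M-V/def2-TZVP is the value at M06-2X/def2-TZVP less 0.8 kcal/mol; 0.7 kcal/mol is the margin (how far that span reaches from its median); the margin tells how well the one level can stand in for the other in this class, not how accurate either is. Worked on this step, 18.2 kcal/mol less 0.8 kcal/mol makes 17.4 kcal/mol: the value at ωB97M-V/def2-TZVP, to the tenth.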